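A: Which bonds form and which break in this step? `[CoH:1]<-1(<-[CH:5]([C@H](C#CC#C[C@H](/C=C\CCCC=C)O)O)=[CH2:2]1)(<-[C-:3]#[O+])(<-[C-]#[O+])<-[P:6](C)(C)C>>[Co:1](<-[C-]#[O+])(<-[C-:3]#[O+])([CH2:2][CH2:5][C@@H](O)C#CC#C[C@H](/C=C\CCCC=C)O)<-[P:6](C)(C)C`

B: C5-H1 forms while Co1-H1 and Co1-C5 turn into an agostic contact. What happens here is a hydride shift from cobalt to the inner carbon of a bound alkene. An arrow in the drawing marks a ligand atom that lends electrons to the metal, and arrows from neighbouring carbons stand for one side-on hold.

A: What stands behind the figures?

B: A neural network potential named OrbMol v2 produced the energies and structures; OrbMol v2 imitates ωB97M-V/def2-TZVPD, and a small network taught at that level on like steps corrected both geometries and energies.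

A: What sits on the metal?

B: The ligands of Co1 at the start include trimethylphosphine and two carbon monoxide ligands. Co1 also carries the hydride H1 and holds the alkene C5-C2 side-on. C5 bears a diyne diol chain that ends in a terminal alkene. The alkene starts lined up with the bond from Co1 to H1. At the start P6 stands opposite H1 on Co1, and at the end it still stands opposite H1. The end drawing is an alkyl, with Co1 on the terminal C2 and the chain on C5. The drawing omits it, but at the end H1 and C5 are still held by Co1, an agostic contact.

A: What did the forecaster work from?

B: The forecaster saw the drawing, the kind of step, the method and a note on the starting form, but no number. The forecaster read the metal as a saturated centre and expected insertion to leave an electron-poor alkyl, which an agostic contact from the hydrogen on C5 or a dative contact from the neighbouring hydroxyl oxygen should partly rescue. It reasoned that the strong donor P6 weakened and polarised the bond from cobalt to the hydride, leaving that hydride mobile. It judged that the carbonyls kept the metal somewhat electron-poor, so the alkene was held without great strength. Since the hydride had only a small swing to make over to C5, the forecaster expected a low barrier. It also reasoned that the electron-withdrawing diyne made C5 a fair hydride acceptor, while placing cobalt on the unhindered terminal C2 avoided crowding. It weighed the new carbon-hydrogen and metal-alkyl bonds against the lost metal-hydride bond, the alkene hold and a coordination site, and expected a slightly exothermic step, helped by the agostic contact. For the saddle point it expected a tight arrangement with the hydride still largely on cobalt, its bond to the metal stretched only a little and its distance to C5 still long.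

A: And what did the calculation find?

B: The scale is gas-phase electronic energy, from the starting minimum. This step has a 2.6 kcal/mol barrier. One initial conformer underlies the barrier. The step ends 1.8 kcal/mol below its start. The end form then faces an activation barrier of 4.4 kcal/mol for the way back.

A: What does the geometry do along the step?

B: At the transition state C5-H1 is 1.62 Å, at the end 1.21 Å. Co1-H1 runs from 1.47 Å through 1.49 Å at the saddle to 1.65 Å. Co1-C5 stands at 2.10 Å at the saddle, against 2.14 Å at the start and 2.14 Å at the end. At the transition state C5-C2 measures 1.40 Å; it is 1.37 Å at the start and 1.48 Å at the end. At the transition state Co1-C2 is 2.06 Å, at the end 1.96 Å. Co1-P6 goes from 2.19 Å at the start to 2.16 Å at the saddle and to 2.12 Å at the end. Co1-C3 runs from 1.76 Å through 1.79 Å in the transition state to 1.81 Å. The angle C2-Co1-H1 is 89° in the transition structure.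

A: How did the forecast fare on the energies?

B: The guess of 9.0 kcal/mol for the barrier proved 6.4 kcal/mol too high. The forecast of -3.0 kcal/mol for end minus start proved 1.2 kcal/mol too low.

A: And on the saddle point geometry?

B: The guess for C5-H1 in the transition structure, 1.70 Å, turned out 0.08 Å too long. On Co1-H1 in the transition state the forecaster offered 1.54 Å, which is 0.05 Å too long.

A: What limits these figures?

B: Zero-point energy is left out of the electronic energies, while a hydrogen moves in this step. One barrier of the step, forward or back, lies near the error of the method. The complex was computed as a singlet at all three points. One arrangement of the ligands was computed. No other reactive group of the molecule was tested. The earlier and later steps of the cycle were left out. Which carbon ends on cobalt was set by the drawing and not found by the calculation.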